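What does "the barrier" of the step `C[S:9]Cc1ccco1.C#C[CH2:8][Br:6]>>C#C[CH2:8][S@+:9](C)Cc1ccco1.[Br-:6]` mean, when one saddle point can be quoted as several correct numbers?

S9-C8 forms and C8-Br6 breaks. S9 is the sulfur of the sulfide and carries a methyl group and a methylene group bearing a furan ring. C8 is a methylene carbon that carries Br6 and an alkyne. Both reactants are neutral as drawn. In the product, S9 has three bonds to carbon and a formal positive charge, and Br6 stands alone as a bromide anion. As drawn, from left to right, this step is a bimolecular alkylation of a sulfide by an alkyl halide to a sulfonium salt.

How high is the saddle point between these two ends? How does its number change with the kind of energy? How does it change with the level, on the same geometries? And where does the step lead?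

Unless something else is named, an energy here is an electronic energy at ωB97M-V/def2-TZVP on geometries from B3LYP-D3(BJ)/ma-def2-SVP (with p functions on hydrogen) in a conductor-like polarizable continuum model of acetonitrile, and a barrier is counted from the separated molecules; the geometries were optimised in that medium too. The bare electronic energy is the starting point, and here the calculation gives a barrier in electronic energy above the separated molecules at ωB97M-V/def2-TZVP//B3LYP-D3(BJ)/ma-def2-SVP (with p functions on hydrogen) in a conductor-like polarizable continuum model of acetonitrile that comes to 16.6 kcal/mol.

Zero-point energy comes in next, with a barrier in electronic energy with zero-point energy above the separated molecules at ωB97M-V/def2-TZVP//B3LYP-D3(BJ)/ma-def2-SVP (with p functions on hydrogen) in a conductor-like polarizable continuum model of acetonitrile that comes to 16.7 kcal/mol. The next kind of energy is enthalpy, with a barrier in enthalpy above the separated molecules at ωB97M-V/def2-TZVP//B3LYP-D3(BJ)/ma-def2-SVP (with p functions on hydrogen) in a conductor-like polarizable continuum model of acetonitrile that comes to 16.9 kcal/mol. Free energy then brings a barrier in free energy (harmonic, 1 atm) above the separated molecules at ωB97M-V/def2-TZVP//B3LYP-D3(BJ)/ma-def2-SVP (with p functions on hydrogen) in a conductor-like polarizable continuum model of acetonitrile that comes to 28.6 kcal/mol.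

The treatment of low modes after Grimme gives each vibration an entropy between that of a harmonic oscillator and that of a free rotor, closer to the rotor the softer the vibration, while zero-point energy and enthalpy stay harmonic. With this treatment the step has a barrier in free energy (low modes after Grimme, 1 atm) above the separated molecules at ωB97M-V/def2-TZVP//B3LYP-D3(BJ)/ma-def2-SVP (with p functions on hydrogen) in a conductor-like polarizable continuum model of acetonitrile that comes to 29.5 kcal/mol.

The standard state is the remaining choice. The harmonic treatment then gives a barrier in free energy (harmonic, 1 M) above the separated molecules at ωB97M-V/def2-TZVP//B3LYP-D3(BJ)/ma-def2-SVP (with p functions on hydrogen) in a conductor-like polarizable continuum model of acetonitrile that comes to 26.7 kcal/mol, and the treatment after Grimme gives a barrier in free energy (low modes after Grimme, 1 M) above the separated molecules at ωB97M-V/def2-TZVP//B3LYP-D3(BJ)/ma-def2-SVP (with p functions on hydrogen) in a conductor-like polarizable continuum model of acetonitrile that comes to 27.6 kcal/mol.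

Now the kind of energy stays fixed, and the geometries stay fixed too, while the level changes. The barrier in electronic energy above the separated molecules in a conductor-like polarizable continuum model of acetonitrile, always with the saddle point and the minima on both sides as optimised at B3LYP-D3(BJ)/ma-def2-SVP (with p functions on hydrogen), comes to 7.1 kcal/mol at B3LYP-D3(BJ)/ma-def2-SVP (with p functions on hydrogen), 16.0 kcal/mol at M06-2X/def2-TZVP, 12.0 kcal/mol at PBE0-D3(BJ)/def2-TZVP, 16.8 kcal/mol at ωB97X-D/def2-TZVP and 16.6 kcal/mol at ωB97M-V/def2-TZVP.

The last question concerns where the step leads. The step has a reaction energy in electronic energy between the minima at the two ends of the path at ωB97M-V/def2-TZVP//B3LYP-D3(BJ)/ma-def2-SVP (with p functions on hydrogen) in a conductor-like polarizable continuum model of acetonitrile that comes to -7.5 kcal/mol. It also has a reaction energy in electronic energy between the minima at the two ends of the path at B3LYP-D3(BJ)/ma-def2-SVP (with p functions on hydrogen) in a conductor-like polarizable continuum model of acetonitrile that comes to -8.4 kcal/mol.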